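`CO[B:8](OC)[CH2:9][C:3]#[C:5]c1ncco1.C[CH:2]=[O:7]`

On boron B8 of the boronic ester `CO[B:8](OC)[CH2:9][C:3]#[C:5]c1ncco1` sit two methoxy groups and the methylene carbon C9. Next to C9 stands the alkyne carbon C3, whose partner in the triple bond, C5, carries an oxazole ring through the ring carbon between nitrogen and oxygen. The second molecule on the left is acetaldehyde, `C[CH:2]=[O:7]`, with a methyl group and a hydrogen on the carbonyl carbon C2, and with the carbonyl oxygen O7 bonded to C2 alone. The right side holds one molecule, `CO[B:8](OC)[O:7][C@H:2](C)[C:5](c1ncco1)=[C:3]=[CH2:9]`. As drawn, from left to right, this step is a propargylboration of an aldehyde, in which the far end of the triple bond takes the carbonyl carbon over a ring of six.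

The product is an allene that bears a borate ester. Two new bonds stand in it: C5-C2 forms, joining the ring-bearing carbon to the carbonyl carbon of acetaldehyde, and B8-O7 forms, joining boron to the carbonyl oxygen. C9-B8 breaks, and C9 appears on the right as a terminal methylene group with two hydrogens. C3-C9 rises to a double bond. C5-C3, a triple bond on the left, is a double bond on the right, which places C3 between two double bonds. O7-C2 drops to a single bond, and O7 links B8 to C2. On the right, C5 carries the oxazole ring, C3 and C2. C2 carries a methyl group, a hydrogen, O7 and C5, four different groups, and is drawn with a defined configuration. B8 has three oxygen neighbours: O7 and the oxygens of the two methoxy groups.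

By reaction energy is meant the difference between the separate, relaxed molecules of the two sides; electronic energies in the gas phase are used throughout; one set of geometries, optimised at B3LYP-D3(BJ)/def2-SVP, serves both levels. From B3LYP/def2-SVP to B3LYP-D3(BJ)/def2-SVP this step's reaction energy goes from -41.3 kcal/mol to -47.8 kcal/mol; that is a shift of -6.5 kcal/mol. Within the class, over 34 counted steps, shifts run from -6.5 kcal/mol to -4.4 kcal/mol in eight cases of ten, with a median of -5.1 kcal/mol; this step is among those counted and lies at the lower end of that span. Given a further step of the class, take 5.1 kcal/mol off the value at B3LYP/def2-SVP, and the result estimates its reaction energy at B3LYP-D3(BJ)/def2-SVP; the margin is 1.4 kcal/mol (how far the span above reaches from its median); it is the shift's spread that the margin measures: how near either level comes to the true value is another matter. Applied to this step, the rule turns -41.3 kcal/mol into -46.4 kcal/mol (less 5.1 kcal/mol), where B3LYP-D3(BJ)/def2-SVP gives -47.8 kcal/mol, a gap of 1.4 kcal/mol, inside the margin.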